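Let us put the step on the board: `[CH2:7]=[CH:2]COc1c2c(n(C)c3c(c2=O)cc2c(c3)cccc2)c2C(C(=C)Oc2[c:8]1)(C)C>>C1(C)(C)c2c3c(c(c4c(n3C)cc3ccccc3c4)=O)c3[c:8](c2OC1=C)[CH2:7][CH:2]CO3`. We read the left side. C8 is a ring carbon drawn as a radical centre, and it carries no hydrogen. One of its ring neighbours bears an oxygen, and that oxygen carries a methylene group joined to C2. C2 is double-bonded to C7, the terminal methylene carbon of the allyl group. The other ring neighbour of C8 bears the oxygen of the five-membered ring with the exocyclic methylene group.

Now the right side. C7 is bonded to C8, and C2 bears the open valence. So a new ring contains C8, its neighbour, the oxygen, the methylene group, C2 and C7. The C7-C8 bond forms, and C7-C2 drops to a single bond. As drawn, the step is an attack of an aryl radical on an allyl group that makes a six-membered ring.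

How far apart are C7 and C8 at the transition state, and how does that compare with the new bond in the product? We find C7-C8 at 2.33 Å at the saddle point, beside C7-C8 at 1.51 Å at the path's end. What about the old double bond? The calculation finds a C7-C2 separation of 1.32 Å at the reactant end of the path, C7-C2 at 1.35 Å at the saddle and C7-C2 at 1.48 Å at the product end.

How high does the energy stand at the transition state, and how does the product compare with the reactant? We note that, counting starts at the minimum on the reactant side, in gas-phase electronic energy. Coordinates and energies were obtained with OrbMol v2, which is a neural network potential. The climb comes out as a 4.2 kcal/mol barrier. For the step as a whole, we have a -41.4 kcal/mol reaction energy from one end of the path to the other. The path began from one starting conformer. The potential aims to copy ωB97M-V in def2-TZVPD.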